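In `C/[N+:8]([CH2-:5])=[CH:4]/C#N.CS[C:1]#[CH:2]>>CS[C:1]1=[CH:2][CH2:5][N:8](C)[C@@H:4]1C#N` the bonds to make are C4-C1 and C5-C2, and none has to break. Note to self: read the charges off the drawing with care. One molecule is a three-atom chain, C5 to N8 to C4, and it carries two formal charges. C5 is a methylene carbon with the minus charge. N8 has the plus charge, a methyl group and a double bond to C4. C4 bears one hydrogen and a cyano group, drawn trans to the methyl group on N8. In the other molecule, C1 and C2 are joined by a triple bond; C1 bears a methylthio group and C2 a hydrogen. The product is a neutral five-membered ring with one nitrogen in it. C1-C2 drops to a double bond, which lies in the new ring. N8 has given up its double bond and its charge, and now has three single bonds. C5 is a ring methylene with no charge, and C4 is a stereocentre, drawn as a single enantiomer.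

This reaction's class has a card (a summary in numbers, counted over reactions of one class), which rests on 33 reactions of our own computing; each is, as drawn, a 1,3-dipolar cycloaddition of an azomethine ylide to an alkyne; they all pair an azomethine ylide with a terminal alkyne; of each the card counts the path that bonds the substituted carbon of the alkyne to the substituted carbon end of the dipole and takes the dipole in the form with the group on its substituted carbon end trans to its N-methyl group; their size: 8 to 11 non-hydrogen atoms in all. Measured from the separated molecules, every barrier here is an electronic energy at ωB97M-V/def2-TZVP//B3LYP-D3(BJ)/def2-SVP in the gas phase. With 1.0 kcal/mol as their median, eight of ten of the card's barriers fall between -1.0 kcal/mol and 3.8 kcal/mol; a minus sign means a saddle point that lies below the separated molecules. The card checks itself: one member is left out and estimated by the median of the rest, and so each in turn; the mean miss is 1.9 kcal/mol, and for 58% of the members the estimate comes within two kcal/mol. Left out in its turn, this reaction is given 1.1 kcal/mol. Computed, this reaction's barrier comes to 0.8 kcal/mol. Among the card's barriers this one lies inside the span that holds eight of ten. The estimate missed by 0.3 kcal/mol, too high; that is smaller than the card's mean error of 1.9 kcal/mol. For the two forming bonds the card keeps two counts: one of the shorter and one of the longer in each reaction; at the saddle point, the shorter forming bond (C5-C2 here) measures 2.29 Å to 2.53 Å in eight of ten of the card's reactions, 2.44 Å by the card's estimate and 2.33 Å in the calculation; the longer forming bond (C4-C1 here) measures 2.52 Å to 2.72 Å in eight of ten of the card's reactions, 2.60 Å by the card's estimate and 2.60 Å in the calculation.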